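The bonds to be made and broken carry their atom labels in the reaction as drawn: `CC(=O)[N:4]=[C:9]=O.O=[CH2:2]>>CC(=O)[NH:4][C:9](=O)[CH:2]=O`. The bonds that change in this step: a carbon-carbon bond forms, a hydrogen-nitrogen bond forms, a carbon-hydrogen bond breaks and a carbon-nitrogen double bond becomes a single bond; the members of its class, steps that start from two molecules, drawn from a public data set and recomputed here, share this pattern. Membership goes by the changing bonds and by which of them share an atom, not by what else the molecules bear; the largest member has 10 non-hydrogen atoms. One reactant is acetyl isocyanate, `CC(=O)[N:4]=[C:9]=O`. Its acetyl group is a methyl group on a carbonyl carbon, and N4 bears this group through that carbonyl carbon. N4 is also double-bonded to C9, and C9 carries a second double bond to a terminal oxygen. In this molecule N4 has no hydrogen, and C9 has no bond to any carbon. The other reactant is formaldehyde, `[CH2:2]=O`. Its carbon, C2, bears a doubly bonded oxygen and two hydrogens, one of which is H2. C2-H2 breaks and N4-H2 forms, which places H2 on N4. C9-C2 forms between the isocyanate carbon and the formaldehyde carbon, and N4-C9 drops to a single bond. At the saddle point the reacting atoms C9, C2, H2 and N4 form a ring of four atoms. The product is one open-chain molecule, `CC(=O)[NH:4][C:9](=O)[CH:2]=O`. In it N4 bears the former H2 as well as the acetyl group and C9, C9 bears C2, and C2 remains an aldehyde carbon with its oxygen and one hydrogen. The two barriers told here count from the separated molecules; in this class two molecules meet at the saddle point; all at B3LYP-D3(BJ)/def2-SVP in the gas phase, the geometries and harmonic frequencies too. Zero-point energy is what a molecule's vibrations keep at absolute zero; a barrier takes in its change from starting point to saddle point. For this step the calculation gives 67.5 kcal/mol in electronic energy and 65.5 kcal/mol with zero-point energy: its correction is -2.0 kcal/mol. 75 of this class's steps give a median correction of -1.8 kcal/mol; their middle four fifths span -2.5 kcal/mol to -0.5 kcal/mol; the step told here lies inside that range. With 1.8 kcal/mol taken off, the electronic barrier met the barrier with zero-point energy within 1.3 kcal/mol in at least four of five counted steps; the same serves for a further step of the class. What the median correction gives here, 65.7 kcal/mol, misses the computed 65.5 kcal/mol by 0.2 kcal/mol: inside the margin.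

How often such an estimate holds was counted on some computed cases of the class; for further cases it may hold less often.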